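`O=[S@@:3](C1CCC1)[O:5][CH2:2][C:8]#[CH:9]`

The sulfur S3 carries three groups as drawn: a doubly bonded oxygen, a cyclobutyl ring of four carbons and the singly bonded oxygen O5. From O5 the chain runs to the methylene carbon C2, then to the alkyne carbon C8 and on to the terminal alkyne carbon C9, which bears one hydrogen. The step is drawn as `O=[S@@:3](C1CCC1)[O:5][CH2:2][C:8]#[CH:9]>>O=[S@:3](C1CCC1)([CH:9]=[C:8]=[CH2:2])=[O:5]`. The step drawn here, read from left to right, is a [2,3] rearrangement of a propargyl sulfinate to an allenyl sulfone. One bond forms, C9-S3, and one breaks, C2-O5. The drawing shows further changes around them: C8-C2 rises to a double bond, O5-S3 rises to a double bond, and the triple bond C9-C8 becomes a double bond. The sulfur then sits on C9, at one end of the allene chain. At the saddle point the reacting atoms form a ring of five atoms. The saddle point and the minima on both sides were optimised at B3LYP-D3(BJ)/def2-SVP, and each further level is a single point on those geometries. How high is the barrier on the way from sulfinate to sulfone, and what is the reaction energy? How far do these numbers differ from level to level?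

The setting, unless another is named: electronic energy, B3LYP-D3(BJ)/def2-SVP, the gas phase; a barrier is measured from the reactant at its lowest located minimum. The optimised structures give the step a barrier in electronic energy above the reactant at its lowest located minimum at B3LYP-D3(BJ)/def2-SVP in the gas phase that comes to 33.8 kcal/mol. The sulfone stands against the sulfinate with a -0.2 kcal/mol reaction energy in electronic energy between the reactant and the product, each at its lowest located minimum at B3LYP-D3(BJ)/def2-SVP in the gas phase.

The next single point keeps the functional of the optimisation and changes the basis set. The step now has a barrier in electronic energy above the reactant at its lowest located minimum at B3LYP-D3(BJ)/6-31G(d)//B3LYP-D3(BJ)/def2-SVP in the gas phase that comes to 30.5 kcal/mol. Going from B3LYP-D3(BJ)/def2-SVP to B3LYP-D3(BJ)/6-31G(d)//B3LYP-D3(BJ)/def2-SVP, in electronic energy in the gas phase, lowers the barrier, counted from the reactant at its lowest located minimum, by 3.3 kcal/mol. The two minima are separated by a -6.0 kcal/mol reaction energy in electronic energy between the reactant and the product, each at its lowest located minimum at B3LYP-D3(BJ)/6-31G(d)//B3LYP-D3(BJ)/def2-SVP in the gas phase.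

The remaining single point changes both functional and basis set. The step here has a barrier in electronic energy above the reactant at its lowest located minimum at ωB97M-V/def2-TZVP//B3LYP-D3(BJ)/def2-SVP in the gas phase that comes to 28.9 kcal/mol. Going from B3LYP-D3(BJ)/def2-SVP to ωB97M-V/def2-TZVP//B3LYP-D3(BJ)/def2-SVP, in electronic energy in the gas phase, lowers the barrier, counted from the reactant at its lowest located minimum, by 4.9 kcal/mol. The two minima are separated by a -13.4 kcal/mol reaction energy in electronic energy between the reactant and the product, each at its lowest located minimum at ωB97M-V/def2-TZVP//B3LYP-D3(BJ)/def2-SVP in the gas phase.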